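`O=[N+]([O-])c1ccc([C:2]([O:9][CH2:6][CH:7]=[CH2:8])=[S:5])cc1>>O=[N+]([O-])c1ccc([C:2](=[O:9])[S:5][CH2:8][CH:7]=[CH2:6])cc1`

`CC(C)[C:2]([O:9][CH2:6][CH:7]=[CH2:8])=[S:5]>>CC(C)[C:2](=[O:9])[S:5][CH2:8][CH:7]=[CH2:6]`

As drawn, from left to right, either reaction is a [3,3] rearrangement of an O-allylic thiono compound to the S-allylic thiolo compound, drawn as one step.

A single group separates the two structures: the group on C2 is a 4-nitrophenyl ring in the 4-nitrophenyl member and an isopropyl group in the isopropyl member. In the 4-nitrophenyl member the benzene ring is bonded to C2 through one ring carbon and bears the nitro group on the ring carbon opposite; in the isopropyl member C2 is bonded to the methine carbon that bears the two methyl groups. All remaining atoms of the two reactants are alike. Each reactant has C2 double-bonded to S5 and single-bonded to O9, and O9 bears an allyl chain: C6 is the methylene carbon on oxygen, C7 the methine carbon and C8 the terminal methylene carbon, joined to C7 by a double bond. S5, C2, O9, C6, C7 and C8 make up a chain of six atoms, with S5 at one end and C8 at the other. In both reactions S5-C8 forms and O9-C6 breaks. C2-O9 rises to a double bond and S5-C2 drops to a single bond. C6-C7 rises to a double bond and C7-C8 drops to a single bond. The varied group sits on C2, the atom next to S5 and O9; C2 stays bonded to both of them and to the varied group. Each product has C2 double-bonded to O9 and single-bonded to S5, and S5 bears the allyl chain through C8, with C6 now the terminal methylene carbon.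

A barrier means, for both members, the height above the reactant at its lowest located minimum; which barrier is the lower is said only for gaps over 1.0 kcal/mol; the kind of energy and the medium stay the same throughout: electronic energy, in the gas phase; no structure is optimised anew for either level: the geometries are those of B3LYP-D3(BJ)/def2-SVP.

At B3LYP/def2-SVP the calculation gives 28.1 kcal/mol for the 4-nitrophenyl member and 29.2 kcal/mol for the isopropyl member: the two lie 1.1 kcal/mol apart, and the 4-nitrophenyl member has the lower barrier.

The 4-nitrophenyl member's barrier stands at 27.0 kcal/mol and the isopropyl member's at 27.6 kcal/mol at B3LYP-D3(BJ)/def2-SVP; at 0.6 kcal/mol apart the two are too close to call.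

Going from B3LYP/def2-SVP to B3LYP-D3(BJ)/def2-SVP, the barrier of the 4-nitrophenyl member moves by -1.1 kcal/mol, that of the isopropyl member by -1.6 kcal/mol; the isopropyl member's barrier less the 4-nitrophenyl member's makes a gap of +1.1 kcal/mol before the change and of +0.6 kcal/mol after, a move of 0.5 kcal/mol.

Among 143 counted pairs that 121 reactions of the class form, the median size of a barrier's move is 2.5 kcal/mol, that of a gap's move 0.8 kcal/mol; 1.6 kcal/mol or less is the move of eight gaps in ten; 77 of the pairs have a gap that is called at B3LYP/def2-SVP: at B3LYP-D3(BJ)/def2-SVP the order is kept in 55 of these, turned round in 3 and too close to call in 19; this pair is among those counted.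

Turning to a further pair of the class, take the gap at B3LYP/def2-SVP as the estimate of the gap at B3LYP-D3(BJ)/def2-SVP, usually to within 1.6 kcal/mol; a barrier by itself moves by 2.5 kcal/mol in the median, at least twice as far as a gap (0.8 kcal/mol); how true either level is lies outside these numbers.

With 0.5 kcal/mol, the move of this pair's gap lies within the allowance of 1.6 kcal/mol; the order of the two is called at B3LYP/def2-SVP and too close to call at B3LYP-D3(BJ)/def2-SVP.

How often such an estimate holds was counted on some computed cases of the class; for further cases it may hold less often.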